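How high is the barrier when this ruthenium complex meets the acetyl group on the furan? Start with the drawing.

`C[C:5](c1cc2c(o1)C(=O)C(NC1CCC1)=CC2=O)=[O:2].[RuH2:4]<-1<-2(<-[P](CC[NH:1]2CC[P]1(C(C)C)C(C)C)(C(C)C)C(C)C)<-[C-]#[O+]>>C[C@@H:5](c1cc2c(o1)C(=O)C(NC1CCC1)=CC2=O)[O-:2].[RuH+:4]<-1<-2(<-[P](CC[NH:1]1CC[P]2(C(C)C)C(C)C)(C(C)C)C(C)C)<-[C-]#[O+]`

The step is the shift of a hydride from a pincer complex of ruthenium to a carbonyl group, as far as the ion pair. As the drawing has it, C5-H4 forms, and Ru4-H4 breaks. The energies and geometries are those of a neural network potential named OrbMol v2. At the start Ru4 holds carbon monoxide and an amine pincer with two diisopropylphosphino arms. Ru4 also carries H4 and a second hydride, and N1 carries H1. Ethylene chains join N1 to both phosphorus atoms, making two five-membered rings with Ru4. The acceptor is the acetyl group, with C5 bonded to O2 and to a methyl group. It sits on a furan fused to a quinone, and the quinone bears a cyclobutylamino group. At the start the two molecules lie together as one complex.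

The forecaster was given the structures, the type of step, the method and a remark on the start, and no number. The forecaster judged that H4, held opposite the other hydride, was unusually hydridic and loosely held, and it reasoned that the electron-rich phosphine arms more than made up for the density withdrawn by the carbon monoxide. It judged C5 activated as well, its carbonyl sitting on a furan fused to a quinone that draws density away, while the amino group donates back only slightly, but it mistakenly took the quinone to spread the charge developing on O2, which is cut off from conjugation with the rings as C5 becomes saturated. It expected N1-H1 to serve as a hydrogen-bond donor to O2 throughout, stabilising the developing alkoxide while H1 stayed on nitrogen, and it reasoned that the isopropyl groups hindered approach only modestly. From a strong hydride donor and an electrophilic ketone, it expected an early saddle point and a low barrier, with Ru4-H4 only modestly stretched and C5-H4 still long. It reasoned that separating charges in the gas phase costs energy, but that contact between the ions, the hydrogen bond to the alkoxide, the open site on the cation and the supposed delocalisation of charge over the acceptor would offset much of that cost, and it expected a step ending slightly uphill.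

OrbMol v2 imitates ωB97M-V/def2-TZVPD; a small network taught at that level on similar steps corrected the electronic energies. Take the energy first. Barriers are counted from the starting minimum, in gas-phase electronic energy. The answer to the opening question is a saddle point 8.6 kcal/mol above the start. Only one starting arrangement and conformer of the partners was followed. On the barrier the forecaster gave 9.0 kcal/mol, which is 0.4 kcal/mol too high. The step ends 4.3 kcal/mol above its start, which leaves a barrier of 4.3 kcal/mol for the way back. For the end minus the start the guess stood at 3.0 kcal/mol, 1.3 kcal/mol too low.

Now turn to the geometry, starting with the hydrogen in transit. C5-H4 is 1.60 Å in the transition structure. For C5-H4 in the transition structure the guess, 1.60 Å, equals what was computed. Ru4-H4 is 1.79 Å in the transition structure. The guess for Ru4-H4 at the saddle point, 1.82 Å, came out 0.03 Å too long. The angle Ru4-H4-C5 measures 137° in the transition structure. Two further distances complete the picture around the ketone and the metal. O2-C5 is 1.25 Å in the transition state, and Ru4-N1 is 2.18 Å at the saddle point. The other named hydrogen is H1. N1-H1 is 1.03 Å at the transition state, and at the transition state O2···H1 stands at 2.00 Å. The angle N1-H1-O2 measures 146° at the saddle.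

Finally, read the end of the drawing, where C5 carries the former H4, O2, the methyl group and the furan, O2 bears the negative charge, and the ruthenium complex is a cation. At the end H1 is still on N1 and holds O2, and the two ions lie together as a pair. Though it is not drawn, at the end H4 is still held by Ru4 as well. No bond lengths are given for the start and the end, as too few were checked. The electronic energies hold no zero-point energy, and a hydrogen moves in this step. The earlier and later steps of the cycle were not calculated.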